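The first thought on seeing the structures went to the ring on the left of this arrow: `COC(OC)[C:7]1=[CH:5][CH2:3][S:1](=O)(=O)[CH2:8]1>>COC(OC)[C:7]([CH:5]=[CH2:3])=[CH2:8].O=[S:1]=O`.

The step drawn here, read from left to right, is a cheletropic loss of sulfur dioxide from a 3-sulfolene to a diene.

What does the drawing give? The ring has five atoms, S1, C3, C5, C7 and C8, with its double bond between C5 and C7. C3 and C8 are methylene carbons joined to the sulfur, C5 carries one hydrogen, and C7 carries a carbon with two methoxy groups. C3-S1 and C8-S1 break. On the right stand the open chain `C=CC(=C)C(OC)OC` and the small molecule `O=S=O`, and the sulfur keeps both of its oxygens.

What should the two breaking bonds look like at the transition state? The forecaster reasoned that two bonds ending at methylene carbons would be electronically similar. It expected them to stretch by comparable amounts. It also expected C8-S1 to be very slightly the longer of the two, since C8 would sit next to the substituted C7.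

Where on the path should the transition state lie? The forecaster expected a central transition state. The diene should be partly formed there, and the sulfur dioxide should not yet be free.

How high should the barrier be? The forecaster judged that the group on C7 would have only a slight effect on the energy. It reasoned that this saturated group could not conjugate with the forming diene. The forecaster argued that the release of a small gas molecule would ease the climb in free energy. It concluded with a single figure for the barrier.

Now to the computed path, and to its shape. The path has a single stage, and its saddle point carries a single imaginary frequency of 328i cm-1. Within that motion, C3-S1 makes up 48% of the stretching of the two breaking bonds in the imaginary mode, and C8-S1 makes up 52% of the stretching of the two breaking bonds in the imaginary mode.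

How long is each bond at that point? Take the side of C3. The optimised structures have C3-S1 at 1.84 Å at the reactant end of the path and C3-S1 at 2.37 Å at the transition state. The forecast of 2.30 Å for C3-S1 was 0.07 Å too short, which counts as a hit.

The side of C8 comes next. Here the calculation has C8-S1 at 1.84 Å at the reactant end of the path and C8-S1 at 2.31 Å at the transition state. The forecast of 2.34 Å for C8-S1 was 0.03 Å too long, which counts as a hit. Side by side, C3-S1 at the transition state, 2.37 Å, is longer than C8-S1, 2.31 Å. The forecast that C8-S1 would be the longer of the two does not hold.

Lengths alone leave the electrons out, so a second measure is needed. For this, by bond order is meant the Wiberg bond order in the IAO basis, by charge the IAO charge, at B3LYP-D3(BJ)/def2-SVP. The sulfur comes with 1.92 e on S1 at the reactant end of the path and 1.51 e on S1 at the transition state. At one methylene end the calculation has -0.44 e on C3 at the reactant end of the path and -0.31 e on C3 at the transition state. At the other stand -0.45 e on C8 at the reactant end of the path and -0.33 e on C8 at the transition state.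

What remains of the two bonds to sulfur? The transition state has a bond order of 0.32 for C3-S1 and a bond order of 0.36 for C8-S1. In the four-carbon chain, the same structure has a bond order of 1.42 for C3-C5, a bond order of 1.37 for C7-C8 and a bond order of 1.45 for C5-C7.

How far along the path has the step come? C3-S1 has made 57% of its change in bond order, and C8-S1 has made 52% of its change in bond order. The two breaking bonds have made 55% of their change in bond order on average, and the calculation adds a synchronicity of 0.96 at the transition state. The blind forecast that the transition state would be central holds: this is a central transition state.

The energy is the last question, and it needs its terms: unless something else is named, an energy here is a free energy (low modes after Grimme, 1 M) at PBE0-D3(BJ)/def2-TZVP on geometries from B3LYP-D3(BJ)/def2-SVP in the gas phase, and a barrier is counted from the reactant at its lowest located minimum. For the whole step, the calculation arrives at a reaction energy in free energy (low modes after Grimme, 1 M) between the separate, relaxed molecules of the two sides at PBE0-D3(BJ)/def2-TZVP//B3LYP-D3(BJ)/def2-SVP in the gas phase that comes to 13.4 kcal/mol. Between the two ends lies a barrier of 31.3 kcal/mol in free energy (low modes after Grimme, 1 M) above the reactant at its lowest located minimum at PBE0-D3(BJ)/def2-TZVP//B3LYP-D3(BJ)/def2-SVP in the gas phase. The blind forecast of 33.0 kcal/mol for the barrier in free energy (low modes after Grimme, 1 M) above the reactant at its lowest located minimum at PBE0-D3(BJ)/def2-TZVP//B3LYP-D3(BJ)/def2-SVP in the gas phase was 1.7 kcal/mol too high, which counts as a hit. For steps of this kind the more reliable ωB97M-V/def2-TZVP puts the reaction energy about 7 kcal/mol lower than PBE0-D3(BJ)/def2-TZVP does, which would make it about +6 kcal/mol in free energy for this step.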